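What could the forecaster see, and what was hidden from it? It saw the reactant `CN(C)[C:9](=[CH2:6])[CH:2]([NH2:7])[CH2:8]C` and the product `[H]/[N:7]=[CH:2]/[C:9](N(C)C)([CH3:6])[CH2:8]C`, the bonds that change, and the method to be used. It saw no number of the calculation.

What do the drawn structures say? In the reactant C9 carries a dimethylamino group and a double bond to the methylene carbon C6. Its neighbour C2 carries the amino nitrogen N7 and the ethyl group, bonded through C8. In the product the ethyl group stands on C9. C8-C9 forms and C2-C8 breaks. The hydrogen H7 changes place as well: N7-H7 breaks and C6-H7 forms. C2-N7 rises to a double bond, and C9-C6 drops to a single bond. The reacting atoms close a ring of six atoms at the transition state.

How did the forecaster get to a barrier? The forecaster reasoned that the two transfers would be coupled. It thought that C2 would become short of electrons when the ethyl group left, and that the lone pair on N7 would make this good. It expected that this push would release H7 toward C6. The forecaster judged the shift of an alkyl group in a neutral, closed-shell molecule to be costly even with such help. It expected the barrier to be high for that reason.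

What did it picture at the transition state? The forecaster pictured C8 about equally placed between C2 and C9, and it expected the forming bond to be long accordingly. It thought that N7-H7 would be clearly stretched with H7 leaning toward C6. It reasoned that breaking and making would be about equally advanced, so it expected a central transition state.

What does the geometry of the saddle point look like? The calculation gives lengths of 1.95 Å for C6-H7 and 1.91 Å for C8-C9 and 1.07 Å for N7-H7 and 2.24 Å for C2-C8 at the transition state. C8 thus lies nearer to C9 than to C2, whereas the forecaster had pictured it about equally placed.

How far has each bond changed there? Here by bond order is meant the Wiberg bond order in the IAO basis, by charge the IAO charge, at B3LYP-D3(BJ)/def2-SVP on the data set's geometries. For the ethyl group, C2-C8 has made 75% of its change in bond order at the transition state, and C8-C9 has made 56% of its change in bond order. For the hydrogen, N7-H7 has made 22% of its change in bond order, and C6-H7 has made 18% of its change in bond order. Over all four, the four forming and breaking bonds have made 43% of their change in bond order on average.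

How do the two transfers compare in the one picture? At the transition state, N7-H7 is less advanced than C8-C9, and at the transition state, C6-H7 is less advanced than C8-C9. The calculation also gives C6 with a charge of -0.67 e at the transition state and H7 with a charge of 0.26 e.

How high is the barrier? A word on conventions: energies are given in electronic energy at B3LYP-D3/TZVP in the gas phase, unless something else is named, and a barrier is counted from the reactant as the data set optimised it on its own. The RGD1 data set reports no path followed from this saddle point at a DFT level; it assigned the saddle point to this reaction with a trained classifier; the energies, at B3LYP-D3/TZVP, are the set's own, and the bond orders and charges are ours, at B3LYP-D3(BJ)/def2-SVP on the set's geometries. The calculation gives a barrier in electronic energy at B3LYP-D3/TZVP in the gas phase (above the reactant as the data set optimised it on its own) that comes to 78.7 kcal/mol.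

How do the two sides stand to each other? The calculation gives a 0.9 kcal/mol reaction energy in electronic energy at B3LYP-D3/TZVP in the gas phase (between the molecules of the two sides, each as the data set optimised it on its own). For the way back it gives a 77.8 kcal/mol reverse barrier in electronic energy at B3LYP-D3/TZVP in the gas phase (above the product as the data set optimised it on its own).

What became of each item of the forecast? On the barrier: the blind forecast of 58.0 kcal/mol for the barrier in electronic energy at B3LYP-D3/TZVP in the gas phase (above the reactant as the data set optimised it on its own) was 20.7 kcal/mol too low. On the new carbon-carbon bond: the blind forecast of 2.20 Å for C8-C9 at the transition state was 0.29 Å too long. On the bond from nitrogen to H7: the forecast of 1.30 Å for N7-H7 was 0.23 Å too long. On the position of the transition state: the blind forecast that the transition state would be central holds: the transition state is central.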